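On seeing `C[C:9](=[O:4])[CH:5]1[NH:2][C:7]1(C)C#N>>C/[C:9]([OH:4])=[CH:5]/[N:2]=[C:7](/C)C#N`, the forecaster thought of a ring opening. Before following that thought, read the drawing yourself. What do you have on the left? N2, C5 and C7 form a three-membered ring, and H2 is bonded to N2. C5 carries the acetyl group, whose carbonyl is C9 and O4, and C7 carries a methyl group and a cyano group. What has to change? C7-C5 breaks, N2-H2 breaks and O4-H2 forms, so two bonds break and one forms. On the way to the open chain, C7-N2 rises to a double bond, C9-C5 rises to a double bond and C9-O4 drops to a single bond.

Now back to the forecaster, who had only these structures to go on. The forecaster pictured the ring opening toward a charge-separated arrangement. It reasoned that the proton transfer should capture that character before it could fully develop. The acetyl group should accept the electron pair leaving the breaking bond on its side, and the cyano group should stabilise the other ring carbon as the bond stretches. The proton would have to travel through a tight cyclic arrangement, so that transfer should carry a cost of its own. How high would that make the barrier? The forecaster judged that cleaving this carbon-carbon bond in a concerted way should stay demanding even with both ends stabilised.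

And the geometry at the top? The forecaster expected the ring to be well open before the nitrogen and the oxygen would be aligned for the transfer. The proton should stand between the two, a little closer to the oxygen. The forecaster concluded that the transition state should be central, since the carbon-carbon cleavage should be far along while the proton should be only part way across.

Now you can turn to the calculation. Unless something else is named, an energy here is an electronic energy at B3LYP-D3(BJ)/def2-SVP in the gas phase, and a barrier is counted from the minimum at the reactant end of the path. The step costs a barrier of 48.4 kcal/mol in electronic energy above the minimum at the reactant end of the path at B3LYP-D3(BJ)/def2-SVP in the gas phase. The blind forecast of 33.0 kcal/mol for the barrier in electronic energy above the minimum at the reactant end of the path at B3LYP-D3(BJ)/def2-SVP in the gas phase was 15.4 kcal/mol too low. For the step as a whole, you get a reaction energy in electronic energy between the minima at the two ends of the path at B3LYP-D3(BJ)/def2-SVP in the gas phase that comes to -2.3 kcal/mol.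

What happens to the ring bond? The optimised structures have C7-C5 at 1.52 Å at the reactant end of the path and then C7-C5 at 1.83 Å at the transition state. The forecast of 2.05 Å for C7-C5 was 0.22 Å too long.

Now follow the proton. You begin with N2-H2 at 1.03 Å at the reactant end of the path and then meet N2-H2 at 1.76 Å at the transition state. On the oxygen side you find O4-H2 at 1.03 Å, and next to it stands O4-H2 at 0.97 Å at the product end of the path. The blind forecast of 1.25 Å for O4-H2 at the transition state was 0.22 Å too long.

Last question: the look of the saddle point. By bond order is meant the Wiberg bond order in the IAO basis, by charge the IAO charge. Across the skeleton you find a C7-N2 bond order of 1.27 at the transition state, a C9-C5 bond order of 1.35 and a C9-O4 bond order of 1.29. How far has each bond come? Take the ring bond: C7-C5 has made 51% of its change in bond order. On the proton's side, N2-H2 has made 81% of its change in bond order, and O4-H2 has made 85% of its change in bond order. The proton transfer is thus further along than the carbon-carbon cleavage, so the guess that the cleavage would lead does not hold. The three forming and breaking bonds have made 72% of their change in bond order on average. The blind forecast that the transition state would be central does not hold: the saddle point is late. On the same geometries the more reliable ωB97M-V/def2-TZVP gives this step a barrier of 52.7 kcal/mol and a reaction energy of +5.2 kcal/mol. In electronic energy the path therefore ends above its start, not below.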